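`CC[C:8](=[O:5])[CH:1]=[C:7]=[O:10].C[C:2]#[CH:4]`

Two bonds have to be made, O5-C4 and C7-C2, in the reaction `CC[C:8](=[O:5])[CH:1]=[C:7]=[O:10].C[C:2]#[CH:4]>>CC[c:8]1[o:5][cH:4][c:2](C)[c:7](=[O:10])[cH:1]1`. The step drawn here, read from left to right, is a [4+2] cycloaddition of an alpha-oxoketene with an alkyne to a 4H-pyran-4-one.

The ketene partner carries an ethyl group on C8, a ketone carbon doubly bonded to O5. C8 is joined by a single bond to C1, which bears one hydrogen. C1 is doubly bonded to C7, and C7 is doubly bonded to O10, which completes the ketene unit. The alkyne partner is propyne: C2 bears the methyl group, C4 bears one hydrogen, and the two carbons are joined by a triple bond.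

The four atoms O5, C8, C1 and C7 make up the four-atom part of the cycloaddition, and C4 and C2 make up the two-atom part. O5, the ketone oxygen, bonds to C4, the hydrogen-bearing end of the alkyne. C7, the ketene carbon, bonds to C2, the methyl-bearing end. Around these two new bonds the drawn bond orders change along the chain. O5-C8 drops to a single bond. C8-C1 rises to a double bond. C1-C7 drops to a single bond. C4-C2, a triple bond in the alkyne, becomes a double bond. C7-O10 is drawn double on both sides of the arrow. The product holds every atom of the two reactants.

What is new in the product is a six-membered ring of O5, C4, C2, C7, C1 and C8, with O5 as its one ring oxygen. C8 bears the ethyl group, C2 the methyl group, C7 the oxygen O10 outside the ring, and C4 and C1 one hydrogen each.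

Both barriers count from the separated molecules, at B3LYP-D3(BJ)/def2-SVP, with geometries and harmonic frequencies of that level, as ideal gases at 298.15 K and 1 atm each; in this class two molecules meet at the saddle point. From electronic to Gibbs free energy a barrier adds three changes: zero-point energy, thermal enthalpy, and entropy times minus the temperature. The barrier goes from 16.8 kcal/mol in electronic energy to 28.7 kcal/mol in free energy: by +11.9 kcal/mol. Two molecules become one unit at the saddle point, so free motion turns into vibration: the entropy term alone comes to +11.1 kcal/mol. 239 reactions counted for the class: a median correction of +12.7 kcal/mol, four in five between +11.4 kcal/mol and +13.9 kcal/mol; here it lies inside that range. Adding 12.7 kcal/mol to the electronic barrier of each of these reactions gave the one in free energy to within 1.3 kcal/mol in at least four cases in five: the margin to keep. 16.8 kcal/mol plus 12.7 kcal/mol makes 29.5 kcal/mol; computed: 28.7 kcal/mol; the gap, 0.8 kcal/mol, lies inside the margin. B3LYP-D3(BJ)/def2-SVP puts this step's electronic barrier too low: on the same geometries ωB97M-V/def2-TZVP gives 25.5 kcal/mol.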